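In `Fc1cc(F)cc([C:7]#[N+:9][S-:2])c1.CC(C)(C)[C:6]#[CH:4]>>CC(C)(C)[c:6]1[s:2][n:9][c:7](-c2cc(F)cc(F)c2)[cH:4]1`, a phenyl ring with two fluorines sits on C7 of the nitrile sulfide, a tert-butyl group sits on C6 of the alkyne, and C4, the other alkyne carbon, carries a hydrogen. The step drawn here, read from left to right, is a 1,3-dipolar cycloaddition of a nitrile sulfide to an alkyne. The two fluorines stand meta to the ring carbon bonded to C7, so neither is on a ring position next to that carbon. In the nitrile sulfide the chain runs C7, N9, S2: C7 and N9 share a triple bond, N9 carries a formal plus charge and the end atom S2 a formal minus charge. In the alkyne, C4 and C6 share the other triple bond. Two bonds form. C7-C4 joins the carbon bearing the aryl ring to the alkyne carbon bearing the hydrogen. S2-C6 joins the sulfur to the alkyne carbon bearing the tert-butyl group. C7-N9 and C4-C6 stay in the molecule as bonds of the new ring, and neither is drawn triple in the product. The product is an isothiazole, a five-membered ring of one sulfur, one nitrogen and three carbons, and it is drawn with no formal charges. Its single ring hydrogen stands on C4, between the carbons that carry the aryl ring and the tert-butyl group. The structures are the gas-phase ones throughout, and a solvent model is laid on them in single-point calculations; every barrier is taken from the separated molecules; the level is B3LYP-D3(BJ)/def2-SVP throughout, and the kind of energy is electronic. This step has a barrier of 6.0 kcal/mol in the gas phase and one of 8.5 kcal/mol in a conductor-like polarizable continuum model of acetonitrile: a change of +2.5 kcal/mol. In the class as counted, 413 steps, the shift of the barrier has +2.5 kcal/mol as its median and +1.9 kcal/mol to +3.8 kcal/mol as the span of eight in ten; this step is one of the counted; it lies within that span. Where a further step of this class comes in, its barrier in the gas phase plus 2.5 kcal/mol stands for the one in the conductor-like model of acetonitrile; the margin on that is 1.3 kcal/mol (so far does the span reach from its median); the margin is as wide as the shift scatters in the class and says nothing of a model's accuracy; at 1.3 kcal/mol the margin is over half of the median's 2.5 kcal/mol: the rule says which way the barrier shifts rather than how far. Put to this step, the rule gives 6.0 kcal/mol plus 2.5 kcal/mol, or 8.5 kcal/mol: to the tenth the barrier computed in the conductor-like model of acetonitrile; without the 2.5 kcal/mol of the rule the gap is 2.5 kcal/mol.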